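`C[C:7](C)=[NH:2].N[CH:9](N)O>>C[C:7](C)([NH2:2])[C:9](N)(N)O`

An imine of acetone meets a carbon that bears two amino groups, a hydroxyl group and one hydrogen. Is the hydrogen on that diamino carbinol carbon at its most positive at the transition state, of the three places on the path?

As drawn, C9-C7 forms, H9-N2 forms and C9-H9 breaks, and the reacting atoms close a ring of four atoms at the transition state. In the calculation, at the reactant end of the path the two partners lie side by side in one complex.

The IAO charges on the named atoms, at B3LYP-D3(BJ)/def2-SVP, in e, each at the reactant end of the path, at the transition state and at the product end: C9 0.30, 0.23, 0.39; H9 0.10, 0.32, 0.21; N2 -0.45, -0.64, -0.55; C7 0.22, 0.20, 0.14.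

H9 is the lone hydrogen on the carbon that holds the two amino groups and the hydroxyl group, and in the product it sits on the new amino group; at the transition state H9 is more positive than at the reactant end of the path, by 0.22 e, and than at the product end, by 0.11 e. N2 is the imine nitrogen, joined to the carbon with the two methyl groups, and on the way to the transition state N2 has become more negative by 0.19 e: the largest such shift among the named atoms.

The Wiberg bond orders (IAO basis, at B3LYP-D3(BJ)/def2-SVP) of the bonds that change, again at the reactant end of the path, the transition state and the product end: C9-C7 0.00, 0.26, 0.90; H9-N2 0.00, 0.30, 0.93; C9-H9 0.91, 0.17, 0.00; C7-N2 1.90, 1.12, 1.01.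

C9-H9 is the bond from the diamino carbinol carbon to its hydrogen, and C9-C7 joins that carbon to the imine carbon; among the bonds that form or break the one furthest along at the transition state is C9-H9, which breaks, at 81% of its change in bond order; the one least far along is C9-C7, which forms, at 29%.

A synchronicity of 1 would mean that the bonds that form or break (C9-C7, H9-N2 and C9-H9) have all gone through the same share of their change in bond order at the transition state; it is 0.64, and the bonds that only change their order are not counted in it.

Reactant end of the path, transition state, product end: in that order, the sum of the Wiberg orders of the changing bonds that end at one atom: H9 (H9-N2 and C9-H9): 0.91, 0.47, 0.93, the transition state's the lowest of the three; N2 (H9-N2 and C7-N2): 1.90, 1.42, 1.94, the transition state's the lowest of the three.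

Where a labelled carbon or hydrogen atom with two or more changing bonds is more positive at the transition state than at either end of the path, the sum of these bonds' orders is lowest at the transition state, by 0.10 or more against both ends, in 84 of every 100 such atoms in the steps computed for this set as this one was, neither lowest nor highest by that much in 15, and highest in 1; H9 belongs to the 84 with the lowest sum at the transition state.

For this addition across the imine group the calculation finds a barrier of 82.2 kcal/mol in electronic energy above the separated molecules at ωB97M-V/def2-TZVP//B3LYP-D3(BJ)/def2-SVP in the gas phase.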